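Which bonds have to be made and broken in `C=C[C:3]#[N+:1][O-:6].C1COC([C:4]#[N:9])O1>>C=C[c:3]1[n:1][o:6][c:4](C2OCCO2)[n:9]1`, and what does the barrier of this step come to in two kinds of calculation?

The step drawn here, read from left to right, is a 1,3-dipolar cycloaddition of a nitrile oxide to a nitrile.

Two bonds have to be made: C3-N9 and O6-C4. Each joins one molecule to the other. C3 and O6 are the two ends of the nitrile oxide, and C4 and N9 are the two atoms of the cyano group of its partner.

Take the nitrile oxide from left to right. A vinyl group, two carbons joined by a double bond, stands on C3. C3 is triple-bonded to N1, which carries the formal positive charge, and N1 is singly bonded to O6, which carries the formal negative charge.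

The partner is a dioxolane: a saturated five-membered ring of three carbons and two oxygens. Its ring carbon between the two oxygens bears a hydrogen and the cyano group, so C4 is attached to that carbon and N9 is the terminal atom, triple-bonded to C4.

No bond is drawn as breaking outright, and no atom leaves either molecule. C3-N1 drops to a double bond, and N9-C4 drops to a double bond. N1-O6 is drawn as a single bond on both sides of the arrow.

The product is an oxadiazole, a new five-membered ring of C3, N1, O6, C4 and N9, free of formal charges, with the vinyl group on C3 and the dioxolane ring on C4.

Barriers from the separated molecules, in electronic energy, in the gas phase, on geometries optimised at B3LYP-D3(BJ)/def2-SVP. The barrier of this step: 8.1 kcal/mol at B3LYP-D3(BJ)/def2-SVP; 10.8 kcal/mol at B3LYP-D3(BJ)/def2-TZVP; the move, +2.7 kcal/mol. Of its class 32 steps are computed alike: for them that move has a median of +2.8 kcal/mol, and eight of ten lie between +1.9 kcal/mol and +3.6 kcal/mol: this step lies inside that span. For a next step of this class computed alike: add the class's median to the barrier at B3LYP-D3(BJ)/def2-SVP and allow for 0.9 kcal/mol: in eight of ten or more of these steps the sum lay that near the barrier at B3LYP-D3(BJ)/def2-TZVP. This step's own sum, 10.9 kcal/mol, misses its barrier at B3LYP-D3(BJ)/def2-TZVP by 0.1 kcal/mol: within the allowance; without the median added the miss is 2.7 kcal/mol; this step is one of the 32 steps counted.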